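The first reaction is drawn as `[O:9]=[CH2:7].C/[N:14]=[CH:10]\[NH:2]N>>C[N:14]([O:9][CH3:7])/[CH:10]=[N:2]/N`, and the second reaction as `C=[CH:13][NH:6]C.N[CH:11]=[O:4]>>C=[CH:13][O:4][CH:11](N)[NH:6]C`. Taking the reaction of formaldehyde with the hydrazine-bearing imine and the reaction of formamide with the vinyl amine, how does the gap between their barriers in electronic energy compare with the gap between them in free energy?

Start with the first reaction. One partner is formaldehyde, `[O:9]=[CH2:7]`: a bare carbonyl group in which C7 carries its hydrogens and a double bond to O9. The other partner is `C/[N:14]=[CH:10]\[NH:2]N`, an open chain of five heavy atoms with three nitrogens among them. A methyl group sits on N14, and N14 is doubly bonded to C10. C10 carries a hydrogen and a single bond to N2, and N2 carries H2 and a terminal amino group. The product is `C[N:14]([O:9][CH3:7])/[CH:10]=[N:2]/N`. Reading across the arrow, C7-H2 forms and N14-O9 forms, while N2-H2 breaks. H2 thus leaves a nitrogen and ends on a carbon, and the carbon of the carbonyl group has become the carbon of a methyl group. O9 now stands between C7 and N14, so a methoxy group sits on N14. Three bonds change their order as well. C7-O9 drops to a single bond. N14-C10 drops to a single bond. C10-N2 rises to a double bond. The double bond of the chain has thus shifted by one position along the chain. N14 ends with three single bonds: to its methyl group, to O9 and to C10. The methyl group on N14, the hydrogen on C10 and the terminal amino group stay where they are. Neither partner holds a bond between nitrogen and oxygen at the start; the product holds one. The reacting atoms form a ring of six atoms at the transition state: C7, O9, N14, C10, N2 and H2.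

The second reaction begins from a vinyl amine, `C=[CH:13][NH:6]C`, and formamide, `N[CH:11]=[O:4]`. In the amine, N6 bears a methyl group, a hydrogen and the vinyl group, whose inner carbon is C13. In formamide, C11 bears a hydrogen and an amino group and is doubly bonded to O4. The product is `C=[CH:13][O:4][CH:11](N)[NH:6]C`. Here N6-C11 forms and C13-O4 forms, while N6-C13 breaks, and C11-O4 drops to a single bond. The vinyl group has changed its place: it stands on N6 at the start and on O4 at the end, and its own carbon-carbon double bond is drawn unchanged. N6 keeps its methyl group and its hydrogen and is now attached to C11. C11 ends with four single bonds: to O4, to the amino group, to N6 and to its hydrogen. The carbonyl group of formamide is gone, and a vinyl ether oxygen stands in its place. The reacting atoms form a ring of four atoms at the transition state: N6, C11, O4 and C13.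

Both reactions turn a carbonyl group into a carbon-oxygen single bond, and in both the carbonyl oxygen ends with a new bond to an atom of the partner: to a nitrogen in the first reaction, to a carbon in the second. The drawings part on several counts. The first reaction shifts a carbon-nitrogen double bond along a chain; the second reaction moves a vinyl group from nitrogen to oxygen. The first starts from an aldehyde carbonyl, the second from an amide carbonyl.

Placed side by side, in the first reaction a hydrogen is among the atoms whose bonds form or break, in the second reaction none is; both start from two molecules and end as one; the two are paired because their electronic barriers lie within 5.0 kcal/mol, their heavy atoms within three, they share no molecule and are not of one class.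

All barriers here stand at ωB97M-V/def2-TZVP on geometries from B3LYP-D3(BJ)/def2-SVP in the gas phase; each barrier is counted from the separated molecules. Temperature 298.15 K; zero-point and thermal terms from a frequency calculation at B3LYP-D3(BJ)/def2-SVP. From electronic energy to free energy, the first reaction's barrier in kcal/mol reads 60.6 (electronic energy), 60.2 (zero-point energy added), 58.7 (enthalpy), 72.7 (free energy, harmonic, 1 atm), 70.3 (free energy, low modes after Grimme, 1 M). The second reaction's barrier in kcal/mol: electronic energy 58.2; with zero-point energy 59.9; enthalpy 58.8; free energy (harmonic, 1 atm) 72.2; free energy (low modes after Grimme, 1 M) 70.6. At 298.15 K a move of the standard state from 1 atm to 1 M takes 1.9 kcal/mol (RT ln 24.46) off both free-energy barriers: two molecules become one saddle point in each reaction. The low modes' treatment after Grimme moves the first reaction's barrier by about -0.5 and the second's by about +0.2 kcal/mol in the last step, apart from the standard state.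

In electronic energy the first reaction's barrier is the higher by 2.4 kcal/mol; in free energy (low modes after Grimme, 1 M) the two lie within 1.0 kcal/mol of each other: the gap has closed to within that mark. Step by step, the first reaction's barrier less the second's changes by -2.1 with zero-point energy, by -0.4 on the way to enthalpy, by +0.6 on the way to free energy and by -0.8 kcal/mol in the last step: together -2.7 kcal/mol, from +2.4 kcal/mol in electronic energy to -0.3 kcal/mol in free energy (low modes after Grimme, 1 M); a plus raises the first reaction's barrier against the second's. The largest of the four parts is that of zero-point energy; in 57 of every 100 pairs of this kind (a hydrogen at the changing bonds in one reaction alone; both from two molecules to one) chosen as this one is, computed alike, in which one step leads at all, the same step leads; the parts of zero-point energy and of the step to free energy have opposite signs. With zero-point energy the first reaction's barrier changes by -0.4 and the second reaction's by +1.7 kcal/mol: the lower step is the first reaction's.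

The N2-H2 bond sits on the nitrogen that links C10 to the terminal amino group in the imine partner. Counted off the drawings, the first reaction has nine bonds to hydrogen at its start and the second ten. Above 2,500 cm-1 the first reaction has nine modes in the two separate molecules and eight at the saddle point, the second ten and ten; in both the first count equals the number of bonds to hydrogen atoms; in the first reaction one bond to hydrogen breaks, N2-H2, and one such mode is missing at the saddle point; in the second reaction none breaks and none is missing. The first reaction's zero-point step has -4.8 from the modes above 2,500 cm-1 and +4.4 kcal/mol from all other modes together, the second's -0.3 and +2.0 kcal/mol: the part of the modes above 2,500 cm-1 is the lower in the first reaction. What the modes above 2,500 cm-1 take in the first reaction, all other modes together about give back. In this pair, as in 67 of 100 of its kind, the lower zero-point step is that of the reaction with a hydrogen among the atoms whose bonds form or break; here every pair of the kind is counted, whichever step leads, and only the two zero-point steps are compared.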